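In `C[C:8](C[N:5](C)[C:1](=O)O)=[CH2:7]` the nitrogen N5 carries a methyl group and the carbamic acid carbon C1, and one methylene carbon links N5 to C8, where a methyl group and the double bond to the terminal methylene C7 also sit; the product as drawn is `C[C@:8]1([CH2:7][C:1](=O)O)C[N:5]1C`. Sorted by what happens to the bonds, this step stands with steps that start from one molecule, from two public data sets, recomputed at one level, in which likewise a carbon-carbon bond forms, a carbon-nitrogen bond forms, a carbon-nitrogen bond breaks and a carbon-carbon double bond becomes a single bond. For the class it counts which bonds change and which of them share an atom, nothing else in the molecule; no member has more than 10 non-hydrogen atoms. C1 has its carbonyl oxygen and its hydroxyl group, and N5 is its one link to the rest of the molecule. C7 has two hydrogens and C8 has none. The N5-C1 bond breaks. The C1-C7 bond forms at the methylene end of the alkene, and the N5-C8 bond forms at the carbon that bears the methyl group. The C8-C7 bond drops to a single bond. At the saddle point C1, C7, C8 and N5 form a ring of four atoms. New in the product is a three-membered ring made of N5, C8 and the methylene carbon between them. N5 now bears the methyl group and two ring bonds, C8 bears a methyl group beside its ring bonds, and C7 is a methylene that carries C1 as a carboxylic acid. The two barriers are taken from the minimum at the reactant end of the path; one level serves throughout, B3LYP-D3(BJ)/def2-SVP in the gas phase, for geometries and harmonic frequencies too; in this class one molecule passes through the saddle point. A barrier with zero-point energy is the electronic barrier plus the change in the energy that vibrations retain at absolute zero. For this step the calculation gives 71.8 kcal/mol in electronic energy and 69.7 kcal/mol with zero-point energy: its correction is -2.1 kcal/mol. Over 180 counted steps of the class: a median correction of -2.0 kcal/mol, -3.8 kcal/mol to -1.2 kcal/mol for four in five; this step's correction lies inside that range. A margin of 1.8 kcal/mol around the electronic barrier less 2.0 kcal/mol took in at least four in five of these steps: keep it for a further step. On this step the rule predicts 69.8 kcal/mol, the calculation finds 69.7 kcal/mol, 0.1 kcal/mol away, inside the margin.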